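`C[Si](C)(C)[c:7]1c(=O)o[cH:9][cH:2][cH:1]1.Br[C:3]#[CH:6]>>C[Si](C)(C)[C@@:7]12C(=O)O[C@@H:9]([CH:2]=[CH:1]1)[C:3](Br)=[CH:6]2`

`C[Si](C)(C)[c:7]1c(=O)o[cH:9][cH:2][cH:1]1.[CH:6]#[CH:3]>>C[Si](C)(C)[C@:7]12C(=O)O[C@H:9]([CH:2]=[CH:1]1)[CH:3]=[CH:6]2`

The pair shown is made of two reactions of a single class: each time, from left to right as drawn, a Diels-Alder reaction of a 2-pyrone with an alkyne.

The bromo member and the hydrogen member start from one and the same six-membered ring, which carries a trimethylsilyl group on C7, with a carbonyl carbon next to C7, a ring oxygen on C9, and hydrogens on C9, C2 and C1. Its partner on the left-hand side is a two-carbon alkyne, with C3 triple-bonded to C6 and a hydrogen on C6. The right-hand side of each member is one molecule, in which C7 and C9 are joined by three bridges of two atoms each: C1 and C2, C6 and C3, and the carbonyl carbon and the ring oxygen. This molecule has two bonds that the left-hand side has not, C7-C6 and C9-C3, and no bond is gone outright. C1-C2 rises to a double bond, C7-C1 and C2-C9 each drop to a single bond, and C6-C3, triple on the left, is double on the right. The one group changed stands on C3: bromine in the bromo member, hydrogen in the hydrogen member. On both sides of each reaction, it sits on an atom whose bonds change, C3, which on the right carries the new C9-C3 bond.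

Right-hand side less left-hand side, taken between the separate, relaxed molecules of the two sides: that is either member's reaction energy; which member has the lower, that is the more negative, reaction energy is said only for differences above 1.0 kcal/mol; at neither level is a structure relaxed again: reactants and products stand as optimised at B3LYP-D3(BJ)/def2-SVP; the four reaction energies are electronic energies, computed for the gas phase.

Taken at B3LYP-D3(BJ)/def2-SVP, the reaction energy is -39.8 kcal/mol in the bromo member's case and -34.8 kcal/mol in the hydrogen member's; the two differ by 5.0 kcal/mol, with the bromo member the lower.

The bromo member has a reaction energy of -42.0 kcal/mol at ωB97M-V/def2-TZVP, the hydrogen member one of -36.4 kcal/mol; the two differ by 5.6 kcal/mol, with the bromo member the lower.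

On paper, the hydrogen member's reaction forwards and the bromo member's backwards add up to an exchange, whose energy is the hydrogen member's reaction energy less the bromo member's.

The bromo member's reaction energy shifts by -2.2 kcal/mol between B3LYP-D3(BJ)/def2-SVP and ωB97M-V/def2-TZVP; the hydrogen member's shifts by -1.6 kcal/mol; the difference between the two changes by 0.6 kcal/mol, from +5.0 kcal/mol to +5.6 kcal/mol.

In this class, where 550 pairs of 320 reactions are counted, by size, reaction energies shift by 2.0 kcal/mol in the median and differences change by 0.4 kcal/mol; eight in ten differences change by no more than 0.9 kcal/mol; a lower member can be named at B3LYP-D3(BJ)/def2-SVP in 430 pairs: at ωB97M-V/def2-TZVP the same member is lower in 405, the other in none, and the call is too close in 25; this pair was itself counted for the class.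

On a further pair from this class, the difference at ωB97M-V/def2-TZVP can be put equal to the one at B3LYP-D3(BJ)/def2-SVP, a rule that is off by 0.9 kcal/mol or less eight times out of ten; the lower member stays the lower in 405 of 430 pairs that can be ranked; single reaction energies are shifted at least twice as much, 2.0 kcal/mol against 0.4 kcal/mol in the median; agreement between the two settings is counted; the accuracy of either level is a separate matter.

Carried over unchanged, this pair's difference would be off by 0.6 kcal/mol, within the 0.9 kcal/mol allowed; the ranking is the same both times: the bromo member lies lower at B3LYP-D3(BJ)/def2-SVP and at ωB97M-V/def2-TZVP.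

How often such an estimate holds was counted on some computed cases of the class; for further cases it may hold less often.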